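`C[C:8]1=[C:3](c2ccncc2)[CH2:4][N:6]=[N:5][CH2:1]1`

Let's begin with what stands on the board. We have a ring of six atoms, four carbons and two nitrogens, with one carbon-carbon double bond and one nitrogen-nitrogen double bond. C8 carries a methyl group. C3 carries a pyridine ring, joined through the carbon opposite the ring nitrogen, and C8 and C3 share the carbon-carbon double bond. C4 and C1 are methylene carbons: C4 is bonded to C3 and N6, while C1 is bonded to C8 and N5. N5 and N6 are joined to each other by the double bond. Written out in full, the step we want to think about is `C[C:8]1=[C:3](c2ccncc2)[CH2:4][N:6]=[N:5][CH2:1]1>>C[C:8]([C:3](c1ccncc1)=[CH2:4])=[CH2:1].[N:6]#[N:5]`.

The step drawn here, read from left to right, is a retro-Diels-Alder loss of dinitrogen from a 3,6-dihydropyridazine to a diene.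

Let us compare the two sides of the arrow. C4-N6 and C1-N5 break, and N5-N6 ends as the triple bond of dinitrogen. C4-C3 rises to a double bond, C8-C1 rises to a double bond, and C3-C8 drops to a single bond. The methyl group and the pyridine ring keep their places on C8 and C3 on both sides of the arrow, so the four carbons C4, C3, C8 and C1 end up as an open chain with two double bonds.

Suppose we had only these drawings. What would one expect? The forecaster reasoned that dinitrogen is an exceptionally stable fragment to lose and that a conjugated diene forms. A step with that driving force should have an early transition state. The pyridine ring on C3 should conjugate with the growing C4-C3 double bond, so C4-N6 would be expected to change before C1-N5. The forecaster thought that both bonds break in a single concerted event, and it expected a path of one stage. The forecaster argued that six electrons must reorganise on a carbon framework, and it expected the conjugating ring to reduce the barrier somewhat.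

From here we leave the drawings and follow the atoms along the path. Two conventions go on the board. What follows is electronic energy at B3LYP-D3(BJ)/def2-SVP in the gas phase wherever nothing else is named, with each barrier counted from the minimum at the reactant end of the path. Also, the bond orders are of Wiberg's kind, in the IAO basis.

Look at the two carbon-nitrogen bonds of the ring on the climb: 25% into the stretch of the path in which the bonds change, the electronic energy at B3LYP-D3(BJ)/def2-SVP in the gas phase stands at 11.2 kcal/mol above the minimum at the reactant end of the path; C4-N6 is 1.75 Å long (bond order 0.67), C1-N5 is 1.86 Å long (0.60).

Where is the saddle point? The transition state comes at 29% of the stretch of the path in which the bonds change. The climb to it comes out as an 11.5 kcal/mol barrier in electronic energy above the minimum at the reactant end of the path at B3LYP-D3(BJ)/def2-SVP in the gas phase. Beside it stands a 14.5 kcal/mol barrier in electronic energy above the minimum at the reactant end of the path at ωB97M-V/def2-TZVP//B3LYP-D3(BJ)/def2-SVP in the gas phase.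

On the height, the blind forecast of 27.0 kcal/mol for the barrier in electronic energy above the minimum at the reactant end of the path at B3LYP-D3(BJ)/def2-SVP in the gas phase lies 15.5 kcal/mol over the calculated value. The blind forecast that the transition state would be early does not hold: judged by how far the bond changes have come, the transition state is central.

Do the two carbon-nitrogen bonds change together or one after the other? C4-N6 is half changed at 37% of the stretch of the path in which the bonds change, and C1-N5 is half changed at 34% of that stretch. The blind forecast that C4-N6 would change before C1-N5 along the path stays open: the calculation does not settle it.

As for the course of the whole path, the forecast that the path would run in one stage holds: along the path the bonds change in one stage.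

Past the saddle point we return to the same two bonds: 77% into the stretch of the path in which the bonds change, the electronic energy at B3LYP-D3(BJ)/def2-SVP in the gas phase stands at 10.4 kcal/mol below the minimum at the reactant end of the path; C4-N6 is 2.30 Å long (bond order 0.11), C1-N5 is 2.35 Å long (0.10).

At 77% of that stretch the path is not yet at its end: the energy there lies 19.9 kcal/mol above the minimum at the product end of the path. The calculation gives a reaction energy in electronic energy between the minima at the two ends of the path at B3LYP-D3(BJ)/def2-SVP in the gas phase that comes to -30.3 kcal/mol. With the geometries unchanged, a better level, ωB97M-V/def2-TZVP, gives this step a reaction energy of -35.4 kcal/mol.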